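I start with the drawing: `O=c1o[cH:8][cH:6][cH:4][c:7]1C(F)(F)F.FC(F)(F)[C:2]#[CH:5]>>O=C1O[C@@H:8]2[CH:6]=[CH:4][C@@:7]1(C(F)(F)F)[C:2](C(F)(F)F)=[CH:5]2`. The six-membered ring is `O=c1o[cH:8][cH:6][cH:4][c:7]1C(F)(F)F`. A trifluoromethyl group sits on C7, and C7 takes a new bond. C7 stands between the ring's carbonyl carbon and C4. C8 carries a hydrogen and is joined to the ring oxygen. The alkyne is `FC(F)(F)[C:2]#[CH:5]`. Its C2 carries a trifluoromethyl group and its C5 carries a hydrogen. Two bonds form: C7-C2 and C8-C5.

Now I change one thing. The alkyne becomes `FC(F)[C:2]#[CH:5]`, with a difluoromethyl group on C2. That group sits directly on an atom that takes a new bond. The ring stays as it was.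

What should this swap do to the barrier? The forecaster reasoned that the ring would be electron-poor and would want a partner that donates. The forecaster judged that the ring's empty orbital and the alkyne's filled orbital would carry the interaction. It reasoned that trifluoromethyl on the alkyne would pull that filled orbital down and weaken the interaction. The forecaster thought that two fluorinated groups would come close as C7-C2 formed. It expected difluoromethyl to be the smaller group, able to turn its hydrogen toward that side. The forecaster concluded that the difluoromethyl member would have the lower barrier, and it guessed a size for the gap between them.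

The level is ωB97M-V/def2-TZVP//B3LYP-D3(BJ)/def2-SVP in the gas phase and the energies are given in electronic energy, unless something else is named; a barrier is counted from the separated molecules. On the direction, the blind forecast that the difluoromethyl member would have the lower barrier holds: the barrier in electronic energy above the separated molecules at ωB97M-V/def2-TZVP//B3LYP-D3(BJ)/def2-SVP in the gas phase for the trifluoromethyl member, 24.4 kcal/mol, is higher than that for the difluoromethyl member, 22.6 kcal/mol. The blind forecast of 2.0 kcal/mol for the gap by which the difluoromethyl member would lie below the other, both barriers taken in electronic energy above the separated molecules at ωB97M-V/def2-TZVP//B3LYP-D3(BJ)/def2-SVP in the gas phase, came out 0.2 kcal/mol too large, which counts as a hit. From one member to the other, the barrier in electronic energy above the separated molecules at ωB97M-V/def2-TZVP//B3LYP-D3(BJ)/def2-SVP in the gas phase of the difluoromethyl member lies 1.8 kcal/mol below that of the trifluoromethyl member.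

What do the transition states look like? By bond order is meant the Wiberg bond order in the IAO basis, at B3LYP-D3(BJ)/def2-SVP. The changed group stands on C2. The bond to ask about is C7-C2, and then C8-C5. I take the trifluoromethyl member: C7-C2 at the transition state of the trifluoromethyl member, 2.42 Å, is longer than C8-C5, 2.11 Å. I turn to the difluoromethyl member: C8-C5 at the transition state of the difluoromethyl member, 2.09 Å, is shorter than C7-C2, 2.42 Å. Now I set the two side by side: the two members are about the same in the C7-C2 distance, the C8-C5 distance, the share of its change in bond order that C7-C2 has made and the share of its change in bond order that C8-C5 has made, all at the transition state. And the place on the path? The transition state is early in both members.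

Where does the step end? Both members close to a bicyclic lactone: `O=C1O[C@@H:8]2[CH:6]=[CH:4][C@@:7]1(C(F)(F)F)[C:2](C(F)(F)F)=[CH:5]2` and `O=C1O[C@H:8]2[CH:6]=[CH:4][C@:7]1(C(F)(F)F)[C:2](C(F)F)=[CH:5]2`. In each drawing C4-C6 rises to a double bond, C2-C5 drops from a triple to a double bond, and C4-C7 and C6-C8 drop to single bonds. The reaction energy in electronic energy between the separate, relaxed molecules of the two sides at ωB97M-V/def2-TZVP//B3LYP-D3(BJ)/def2-SVP in the gas phase for the trifluoromethyl member, -40.9 kcal/mol, and that for the difluoromethyl member, -41.3 kcal/mol, are about the same.

One pair of barriers remains. The barrier in electronic energy above the separated molecules at B3LYP-D3(BJ)/def2-SVP in the gas phase for the difluoromethyl member, 17.3 kcal/mol, is lower than that for the trifluoromethyl member, 19.2 kcal/mol.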